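`COC(=O)[C:3](S(C)(=O)=O)=[N+:2]=[N-:9].FC[C:4]#[CH:6]`

A ring of five atoms, C3, N2, N9, C4 and C6, is where the bonds change in `COC(=O)[C:3](S(C)(=O)=O)=[N+:2]=[N-:9].FC[C:4]#[CH:6]>>COC(=O)[C@@:3]1(S(C)(=O)=O)[N:2]=[N:9][C:4](CF)=[CH:6]1`. The first molecule is a diazo compound: C3 carries a methyl ester group and a methylsulfonyl group and is doubly bonded to N2, which bears a formal positive charge, and N2 is joined to the terminal N9, which bears a formal negative charge. The second molecule is a terminal alkyne, with a triple bond between C4, which carries a fluoromethyl group, and C6, which carries a hydrogen. The ester carbonyl group on C3 stands s-trans in the transition state, its oxygen on the side of its bond to C3 away from the double bond C3-N2. Two bonds form: C3-C6 joins the diazo carbon to the hydrogen-bearing alkyne carbon, and N9-C4 joins the end nitrogen to the alkyne carbon with the fluoromethyl group. C3-N2 drops to a single bond, and C6-C4 drops to a double bond. The new ring has five atoms; C3 is now a ring carbon with four single bonds, and N2 and N9 carry no formal charge. The numbers of 31 reactions of our own computing, each, as drawn, a 1,3-dipolar cycloaddition of a diazo compound to an alkyne, stand together on a card (a summary in numbers, counted over reactions of one class) of this reaction's class; they all pair a diazo compound with a terminal alkyne; the card takes, of each reaction, the path that bonds the substituted carbon of the alkyne to the nitrogen end of the dipole. The setting: electronic energy, ωB97M-V/def2-TZVP//B3LYP-D3(BJ)/def2-SVP, the gas phase; a barrier is measured from the separated molecules. The card's median barrier is 15.5 kcal/mol, and eight of ten of its barriers lie between 10.4 kcal/mol and 18.7 kcal/mol. The card checks itself: one member is left out and estimated by the median of the rest, and so each in turn; the mean miss is 2.5 kcal/mol, and for 55% of the members the estimate comes within two kcal/mol. The other members' median gives this reaction 15.4 kcal/mol. 19.0 kcal/mol is the barrier from this reaction's own calculation. That lies over the upper end of the span of the card's middle eight tenths. By 3.6 kcal/mol the estimate is too low: a miss larger than the card's mean error, 2.5 kcal/mol. At the saddle point, eight of ten of the card's reactions show C3-C6 at 2.17 Å to 2.25 Å; estimate 2.23 Å, calculation 2.17 Å; eight of ten of the card's reactions show N9-C4 at 2.26 Å to 2.41 Å; estimate 2.36 Å, calculation 2.29 Å.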